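`COC[NH+:5](COC)[BH3-:3].C[CH:8]=[O:6]`

Notes to self, starting from what is drawn. The nitrogen N5 of the amine borane carries two methoxymethyl groups, one hydrogen named H5, and the boron B3. B3 carries three hydrogens, one of them named H3. The other partner is acetaldehyde: its carbon C8 carries a methyl group and one hydrogen, and it is double-bonded to the oxygen O6. The whole reaction as drawn: `COC[NH+:5](COC)[BH3-:3].C[CH:8]=[O:6]>>COC[N:5](COC)[BH2:3].C[CH2:8][OH:6]`. The step drawn here, read from left to right, is a transfer of two hydrogens from an amine borane to a carbonyl group.

Now the bookkeeping. The amine borane is drawn with a formal plus charge on N5 and a formal minus charge on B3, which leaves the molecule neutral overall. Acetaldehyde carries no formal charge. Two hydrogens move, each between its own pair of atoms. H5 starts on nitrogen and ends on oxygen: H5-N5 breaks and H5-O6 forms. H3 starts on boron and ends on carbon: B3-H3 breaks and H3-C8 forms. C8-O6 drops to a single bond. That makes two bonds forming and two breaking, all four of them bonds to hydrogen. The methoxymethyl groups, the methyl group on C8, the hydrogen on C8 and the two unnamed hydrogens on B3 are carried through unchanged as drawn.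

What is new on the right: the aminoborane has B3 bearing two hydrogens and N5 bearing B3 and the two methoxymethyl groups, with both formal charges gone. The second product is ethanol, with C8 now bearing two hydrogens and O6 now a hydroxyl oxygen bearing the former H5.

Both barriers are electronic energies in the gas phase, counted from the complex of the two partners, on geometries from B3LYP-D3(BJ)/def2-SVP. Counted from the separated molecules this step's barrier at B3LYP-D3(BJ)/def2-SVP is negative, -1.7 kcal/mol: the two first bind to a complex 12.3 kcal/mol below them, and the saddle point still lies below where they started; so the barriers here count from that complex. Keep basis-set superposition in mind: with a double-zeta basis, partners that sit close use each other's basis functions, so the complex and the saddle point both come out a few kcal/mol too low relative to the separated molecules. From B3LYP-D3(BJ)/def2-SVP to B3LYP-D3(BJ)/def2-TZVP this step's barrier goes from 10.6 kcal/mol to 12.4 kcal/mol: by +1.8 kcal/mol. The 155 steps of its class computed alike show +1.4 kcal/mol in the median for that change, eight of ten between +0.7 kcal/mol and +1.9 kcal/mol: this step lies inside that span. In eight of ten or more of these steps the class's median, added to the barrier at B3LYP-D3(BJ)/def2-SVP, gave the barrier at B3LYP-D3(BJ)/def2-TZVP to within 0.7 kcal/mol: on a next step of the class computed alike allow for that much. For this step too the sum came within the allowance: 12.0 kcal/mol, 0.4 kcal/mol from its barrier at B3LYP-D3(BJ)/def2-TZVP; without the median added the miss is 1.8 kcal/mol; this step is one of the 155 steps counted.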